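What has to happen to the bonds in `CC(=O)[N-:3][N+:6](C)=[CH2:9].[CH:1]#[CH:4]>>CC(=O)[N:3]1[N:6](C)[CH2:9][CH:1]=[CH:4]1`, and what does its barrier come to in two kinds of calculation?

Two bonds have to be made, C9-C1 and N3-C4. As drawn, from left to right, this step is a 1,3-dipolar cycloaddition of an azomethine imine to an alkyne. The azomethine imine has a negative formal charge on N3 and a positive one on N6. N3 bears an acetyl group and is bonded to N6, which bears a methyl group and a double bond to C9. C9 is a methylene end with two hydrogens. The partner is acetylene, whose carbons C1 and C4 are joined by a triple bond and bear one hydrogen each. C9-N6 drops to a single bond, and C1-C4 becomes a double bond. The product has a new five-membered ring and no formal charges: N3 now bears C4 beside its acetyl group, and C9 bears C1.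

Electronic energies in the gas phase, barriers from the separated molecules; both levels on geometries from B3LYP-D3(BJ)/def2-SVP. 12.5 kcal/mol at M06-2X/def2-TZVP, 12.3 kcal/mol at ωB97M-V/def2-TZVP: this step's barrier moves by -0.2 kcal/mol between the two. Among the 54 steps of its class computed alike the median move is -0.8 kcal/mol; between -1.3 kcal/mol and -0.4 kcal/mol lie eight of ten: this step lies over the upper end of that span. For a next step of this class computed alike, add the class's median to its barrier at M06-2X/def2-TZVP and allow 0.5 kcal/mol either way for the barrier at ωB97M-V/def2-TZVP: of the steps counted, eight of ten or more bear that out. With nothing added this step's barriers at M06-2X/def2-TZVP and at ωB97M-V/def2-TZVP lie 0.2 kcal/mol apart; the class's median added gives a sum of 11.7 kcal/mol, 0.6 kcal/mol away: outside the allowance; on this step the median added makes the miss larger, not smaller. This step is one of the 54 steps counted.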